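I start from the drawing: `C[C:1]1=[CH:8][C:2](=O)[C@:4]1(C)Oc1ccccc1>>C/[C:1]([CH:8]=[C:2]=O)=[C:4](/C)Oc1ccccc1`. I read the left side atom by atom. The reactant holds a ring of four carbons. C4 carries a methyl group and a phenoxy group. C2, bonded to C4, is the carbonyl carbon. C1, also bonded to C4, carries a methyl group and a double bond to C8. C8 carries one hydrogen and closes the ring to C2. The phenoxy group therefore sits directly on one end of the bond that has to go.

The step drawn here, read from left to right, is an electrocyclic ring opening of a cyclobutenone to a vinylketene.

Now I list the changes in the drawing. C2-C4 breaks. C1-C4 rises to a double bond. C8-C1 drops to a single bond. C2-C8 rises to a double bond. The oxygen stays on C2, and the phenoxy group stays on C4. One convention before I go on: the charges are IAO charges and the bond orders are of Wiberg's kind, in the IAO basis, at B3LYP-D3(BJ)/def2-SVP.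

That leaves me with open questions. How stretched is the breaking bond at the saddle point? How far has it travelled? Where do the three neighbouring bonds stand? Does charge move at the two ends of the breaking bond?

I start with the distance. The calculation has a C2-C4 distance of 1.58 Å at the reactant end of the path and a C2-C4 distance of 2.12 Å at the transition state.

How far has that bond come? C2-C4 stands at 59% of its change in bond order, with C2-C4 with a bond order of 0.38.

Next, the neighbours. The optimised structure carries C2-C8 with a bond order of 1.36, C1-C4 with a bond order of 1.26 and C8-C1 with a bond order of 1.37.

Now the charges, atom by atom. For the carbonyl carbon I set 0.35 e on C2 at the reactant end of the path beside 0.36 e on C2 at the transition state. For the other end I set 0.18 e on C4 at the reactant end of the path beside 0.12 e on C4 at the transition state.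

Where does this point lie between the two ends? The saddle point is central. Is there any intermediate stage to reckon with? The path has a single stage.

That settles the structures, and I turn to the energy. Here is my convention: what follows is free energy (low modes after Grimme, 1 M) at ωB97X-D/def2-SVP on geometries from B3LYP-D3(BJ)/def2-SVP in the gas phase, with each barrier counted from the reactant at its lowest located minimum, wherever nothing else is named.

How high is the climb? The calculation arrives at a 27.9 kcal/mol barrier above the reactant at its lowest located minimum, in free energy (low modes after Grimme, 1 M) at ωB97X-D/def2-SVP//B3LYP-D3(BJ)/def2-SVP in the gas phase.

And where does the step end? It closes with a reaction energy that comes to 0.6 kcal/mol between the reactant and the product, each at its lowest located minimum, in free energy (low modes after Grimme, 1 M) at ωB97X-D/def2-SVP//B3LYP-D3(BJ)/def2-SVP in the gas phase.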